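The bonds that change in `O=[C:6]=[CH:2]Br.COC(C)=[C:8]=[O:4]>>CO/C(C)=[C:8]1/[C@@H:2](Br)[C:6](=O)[O:4]1` are C2-C8, C6-O4, C2-C6 and C8-O4. C2-C8 forms. C6-O4 forms too. C2-C6 drops to a single bond. C8-O4 drops to a single bond. Note to self: the second pair is never cut, each of those atoms stays attached to its old neighbour, and both ketenes end up whole in one molecule.

Now the partners, atom by atom. `O=[C:6]=[CH:2]Br` is a ketene: C2 carries one hydrogen and the bromine and is double-bonded to C6, and C6 is double-bonded to an unlabelled oxygen as well. `COC(C)=[C:8]=[O:4]` is the second ketene: C8 stands between O4 and the carbon that carries the methoxy and methyl groups, with a double bond on each side.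

Follow each atom into `CO/C(C)=[C:8]1\[O:4][C:6](=O)[C@@H:2]1Br`. C2 keeps its hydrogen and bromine and now has four single bonds, to those two, to C6 and to C8, and the product is drawn with a defined configuration there. C6 keeps its double bond to the unlabelled oxygen and has single bonds to C2 and O4: a lactone carbonyl. C8 keeps its double bond to the carbon with the methoxy and methyl groups, now an exocyclic alkene, and has single bonds to C2 and O4. O4 ends up bonded to C6 and C8.

The drawn product holds a four-membered ring of three carbons and one oxygen. Walking round it gives C2, C6, O4, C8 and back to C2. Read as drawn, this is a cycloaddition: the carbon-carbon double bond of the first ketene adds across the carbon-oxygen double bond of the second.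

What I want next is the height of the barrier for this one step.

No structure was relaxed in a solvent: each number there rests on single points at the gas-phase geometries and is set against the gas phase; energies are electronic, at B3LYP-D3(BJ)/def2-SVP, the barrier counted from the complex of the two partners; 0.5 kcal/mol or less counts as about the same. For this step the calculation finds a barrier of 18.7 kcal/mol in the gas phase. The conductor-like model lowers the barrier by 1.9 kcal/mol in acetonitrile and lowers it by 0.9 kcal/mol in toluene. SMD lowers the barrier by 1.4 kcal/mol in acetonitrile and lowers it by 0.6 kcal/mol in toluene. For each solvent the two continuum models, the conductor-like one and SMD, give barriers within 0.5 kcal/mol of each other. The charges are IAO charges. The labelled atoms are C2, the carbon bearing the bromine, C6, the carbonyl carbon of the lactone, C8, the ring carbon of the exocyclic alkene, and O4, the ring oxygen; at them C2-C8 and C6-O4 form, while C2-C6 and C8-O4 each drop to a single bond. The labelled atoms bear about as much charge, whatever its sign, at the transition state as at the reactant end of the path. Take 100 steps computed alike whose labelled atoms bear about as much charge, signs aside, at the transition state: acetonitrile in the conductor-like model lowers the barrier in 51 of them, leaves it about the same in 33 and raises it in 16; this step is among the 51 with the lower barrier; in SMD acetonitrile lowers this step's barrier.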